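What has to be made and broken in `C[C:9]1=[CH:1][CH2:5][CH2:8][CH:13]=[C:11]1c1cccnc1.Cl[C:2]#[CH:6]>>C[c:9]1[cH:1][cH:5][cH:8][cH:13][c:11]1-c1cccnc1.Cl[CH:2]=[CH2:6]`? The bonds H5-C5 and C8-H8 have to break, and the bonds H5-C6 and H8-C2 have to form. As drawn, from left to right, this step is a transfer of two hydrogens from a cyclohexadiene to an alkyne, drawn as one step.

Read the two sides with care. C5 and C8 are neighbours in a six-membered ring, and each carries one of the hydrogens that leave. C9 of that ring bears the methyl group, and C11 bears the pyridine ring. In the partner, C2 carries the chlorine and C6 carries a hydrogen of its own. H5 goes to C6 and H8 goes to C2. On the right the carbon ring is a benzene ring, and C6-C2, drawn triple on the left, is drawn double.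

Before any energy, a sceptic asks where the structures come from. The saddle point and the minima on both sides were optimised at B3LYP-D3(BJ)/def2-SVP in the gas phase, and every other level is a single point on those geometries. What does each other level do to the barrier? How high is the barrier at each level? And what happens to the reaction energy from level to level?

One convention comes ahead of the answers: energies are given in electronic energy at B3LYP-D3(BJ)/def2-SVP in the gas phase and a barrier is counted from the separated molecules, unless something else is named.

Start with what the dispersion term alone contributes. At B3LYP-D3(BJ)/def2-SVP, in electronic energy, the D3(BJ) dispersion term lowers the barrier, counted from the separated molecules, by 5.3 kcal/mol. Does a change of level leave the number alone? In the calculation, going from B3LYP-D3(BJ)/def2-SVP to M06-2X/6-31G(d)//B3LYP-D3(BJ)/def2-SVP, in electronic energy in the gas phase, raises the barrier, counted from the separated molecules, by 8.9 kcal/mol. The same question goes to the next level, and here going from B3LYP-D3(BJ)/def2-SVP to PBE0-D3(BJ)/def2-TZVP//B3LYP-D3(BJ)/def2-SVP, in electronic energy in the gas phase, moves the barrier, counted from the separated molecules, by 0.7 kcal/mol: the two values count as about the same. Two levels remain. For the first of them, going from B3LYP-D3(BJ)/def2-SVP to ωB97M-V/def2-TZVP//B3LYP-D3(BJ)/def2-SVP, in electronic energy in the gas phase, raises the barrier, counted from the separated molecules, by 10.8 kcal/mol. For the second, going from B3LYP-D3(BJ)/def2-SVP to ωB97X-D/def2-TZVP//B3LYP-D3(BJ)/def2-SVP, in electronic energy in the gas phase, raises the barrier, counted from the separated molecules, by 8.9 kcal/mol.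

A shift leaves open where a barrier stands. What, then, are the barriers themselves, taken in the same order? Level after level on the same structures (the saddle point and the minima on both sides, from B3LYP-D3(BJ)/def2-SVP), the barrier in electronic energy above the separated molecules in the gas phase reads 22.5 kcal/mol at B3LYP-D3(BJ)/def2-SVP, 27.8 kcal/mol at B3LYP/def2-SVP, 31.4 kcal/mol at M06-2X/6-31G(d), 23.2 kcal/mol at PBE0-D3(BJ)/def2-TZVP, 33.3 kcal/mol at ωB97M-V/def2-TZVP and 31.4 kcal/mol at ωB97X-D/def2-TZVP.

Now the two ends of the path, with the saddle point out of the count and the levels in the same order. The geometry's own level carries a reaction energy that comes to -60.4 kcal/mol between the separate, relaxed molecules of the two sides, in electronic energy at B3LYP-D3(BJ)/def2-SVP in the gas phase. With the dispersion term removed, the calculation has a reaction energy that comes to -60.4 kcal/mol between the separate, relaxed molecules of the two sides, in electronic energy at B3LYP/def2-SVP//B3LYP-D3(BJ)/def2-SVP in the gas phase. Next comes a reaction energy that comes to -58.2 kcal/mol between the separate, relaxed molecules of the two sides, in electronic energy at M06-2X/6-31G(d)//B3LYP-D3(BJ)/def2-SVP in the gas phase. After it stands a reaction energy that comes to -59.2 kcal/mol between the separate, relaxed molecules of the two sides, in electronic energy at PBE0-D3(BJ)/def2-TZVP//B3LYP-D3(BJ)/def2-SVP in the gas phase. Then there is a reaction energy that comes to -56.4 kcal/mol between the separate, relaxed molecules of the two sides, in electronic energy at ωB97M-V/def2-TZVP//B3LYP-D3(BJ)/def2-SVP in the gas phase. The remaining level carries a reaction energy that comes to -57.4 kcal/mol between the separate, relaxed molecules of the two sides, in electronic energy at ωB97X-D/def2-TZVP//B3LYP-D3(BJ)/def2-SVP in the gas phase.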